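`N#C/[CH:8]=[CH:2]/[CH:7]=[CH2:4].N#C[C:1]#[CH:9]>>N#C[C@@H:8]1[CH:2]=[CH:7][CH2:4][C:1](C#N)=[CH:9]1`

`CC/[CH:8]=[CH:2]/[CH:7]=[CH2:4].N#C[C:1]#[CH:9]>>CC[C@H:8]1[CH:2]=[CH:7][CH2:4][C:1](C#N)=[CH:9]1`

Each of the two reactions drawn here, read from left to right, is a Diels-Alder reaction with an alkyne as the dienophile.

Common to the cyano member and the ethyl member: the dienophile `[CH:9]#[C:1]C#N`, an alkyne with a cyano group on C1 and a hydrogen on C9, and a diene chain running C4, C7, C2, C8, with C4 a bare methylene end. Two bonds form, C4-C1 and C8-C9, and they close a six-membered ring of C1, C4, C7, C2, C8 and C9. No bond breaks as drawn. Within the ring, C4-C7 and C2-C8 each drop to a single bond, C7-C2 rises to a double bond, and C1-C9 drops to a double bond.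

The one change is the group on C8: a cyano group in the cyano member, an ethyl group in the ethyl member. C8 is a diene terminus and takes on the new bond to C9, which puts the varied group directly on an atom that gains a bond. In each product, C4 is a ring methylene, C1 keeps its cyano group, and C8 carries a hydrogen and the varied group. The cyano member's product has two cyano groups on the ring, at C1 and C8. The ethyl member's product has one cyano group at C1 and the ethyl group at C8.

A barrier means, for both members, the height above the separated molecules; both kinds of energy are computed on one set of geometries, optimised at B3LYP-D3(BJ)/def2-SVP, with the harmonic frequencies from there; gaps of 1.0 kcal/mol or less are left uncalled; the numbers compared are barriers at B3LYP-D3(BJ)/def2-SVP in the gas phase; the free energies are for 298.15 K, each molecule taken as an ideal gas at 1 atm; the free energy, unlike the electronic energy, counts that two separate molecules give up free motion to reach one saddle point.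

The cyano member comes to a barrier of 15.9 kcal/mol in electronic energy, the ethyl member to one of 13.4 kcal/mol: the two lie 2.5 kcal/mol apart, and the ethyl member has the lower barrier.

In free energy the calculation gives 28.2 kcal/mol for the cyano member and 25.5 kcal/mol for the ethyl member; between the two lies a gap of 2.7 kcal/mol, the ethyl member being the lower.

The cyano member's barrier moves by +12.3 kcal/mol from electronic energy to free energy, the ethyl member's by +12.1 kcal/mol; taken as the ethyl member's barrier less the cyano member's, the gap is -2.5 kcal/mol in electronic energy and -2.7 kcal/mol in free energy, a move of 0.2 kcal/mol.

With 215 pairs of 239 reactions of this class counted, barriers move by 12.5 kcal/mol in the median, gaps by 0.4 kcal/mol, each taken without its sign; in eight of ten pairs the gap moves by 0.7 kcal/mol at most; of the 138 pairs whose gap is called in electronic energy, the order in free energy is the same in 126, the reverse in none and too close to call in 12; this pair is one of those counted.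

For a further pair of this class, the gap in free energy is usually found within 0.7 kcal/mol of the gap in electronic energy; a single barrier is another matter: its median move, 12.5 kcal/mol, is at least twice the gap's, 0.4 kcal/mol; these numbers leave aside how near the harmonic treatment comes to the truth.

The gap of this pair moves by 0.2 kcal/mol, which lies within the 0.7 kcal/mol that covers eight cases of ten; the ethyl member has the lower barrier in electronic energy and in free energy alike: the order holds.

How often such an estimate holds was counted on some computed cases of the class; for further cases it may hold less often.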